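`COC(=O)[C:2]1=[CH:4][CH:3]=[CH:5]C1.CCC[CH:6]=[O:9]`

Look at the ring of six reacting atoms at the saddle point: C2, C4, C3, C5, O9 and C6. Here is the step as drawn: `COC(=O)[C:2]1=[CH:4][CH:3]=[CH:5]C1.CCC[CH:6]=[O:9]>>CCC[C@@H:6]1[C@:2]2(C(=O)OC)C[C@@H:5]([CH:3]=[CH:4]2)[O:9]1`. The step drawn here, read from left to right, is a hetero-Diels-Alder reaction of a diene with a heterodienophile.

What can you read off the structures? The five-membered ring carries the ester group on C2, and C6 carries a propyl chain. Which bonds change? Two bonds form, C2-C6 and C5-O9. C6-O9 drops to a single bond, C2-C4 and C3-C5 each drop to a single bond, and C4-C3 rises to a double bond. The transition state is exo, with the ester's carbonyl group s-trans to the reacting C2-C4 double bond.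

Where do the structures come from? The saddle point and the minima on both sides were optimised at B3LYP-D3(BJ)/def2-SVP, and every other level you meet today is a single point on those geometries. So two questions are open for you. How high is the barrier at each level, and how far does the number differ from one level to another? And what is the reaction energy at each?

Take the barrier. Unless something else is named, barriers are counted from the separated molecules and given in electronic energy, in the gas phase, at B3LYP-D3(BJ)/def2-SVP. For the geometry's own level, the calculation finds a barrier of 19.5 kcal/mol above the separated molecules, in electronic energy at B3LYP-D3(BJ)/def2-SVP in the gas phase. What does the next name on your list bring? The first single point comes to a barrier of 28.6 kcal/mol above the separated molecules, in electronic energy at B3LYP/def2-SVP//B3LYP-D3(BJ)/def2-SVP in the gas phase. And the second? That single point yields a barrier of 21.7 kcal/mol above the separated molecules, in electronic energy at M06-2X/6-311+G(d,p)//B3LYP-D3(BJ)/def2-SVP in the gas phase. The third one, on the same geometries, stands at a barrier of 25.6 kcal/mol above the separated molecules, in electronic energy at ωB97X-D/def2-TZVP//B3LYP-D3(BJ)/def2-SVP in the gas phase.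

Now the reaction energies, in the same order. The geometry's own level has a reaction energy of -3.9 kcal/mol between the separate, relaxed molecules of the two sides, in electronic energy at B3LYP-D3(BJ)/def2-SVP in the gas phase. The first single point brings a reaction energy of 4.6 kcal/mol between the separate, relaxed molecules of the two sides, in electronic energy at B3LYP/def2-SVP//B3LYP-D3(BJ)/def2-SVP in the gas phase. Next on your list comes a reaction energy of -7.5 kcal/mol between the separate, relaxed molecules of the two sides, in electronic energy at M06-2X/6-311+G(d,p)//B3LYP-D3(BJ)/def2-SVP in the gas phase. The third single point closes the row with a reaction energy of -4.2 kcal/mol between the separate, relaxed molecules of the two sides, in electronic energy at ωB97X-D/def2-TZVP//B3LYP-D3(BJ)/def2-SVP in the gas phase.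

Back to the saddle point, then. How far does each single point stand from the geometry's own level? Take them in the order you met them. With B3LYP-D3(BJ)/def2-SVP as the reference, B3LYP/def2-SVP//B3LYP-D3(BJ)/def2-SVP gives a barrier, counted from the separated molecules, that is 9.1 kcal/mol higher, in electronic energy in the gas phase. For the second name, with B3LYP-D3(BJ)/def2-SVP as the reference, M06-2X/6-311+G(d,p)//B3LYP-D3(BJ)/def2-SVP gives a barrier, counted from the separated molecules, that is 2.2 kcal/mol higher, in electronic energy in the gas phase. And for the third, with B3LYP-D3(BJ)/def2-SVP as the reference, ωB97X-D/def2-TZVP//B3LYP-D3(BJ)/def2-SVP gives a barrier, counted from the separated molecules, that is 6.1 kcal/mol higher, in electronic energy in the gas phase.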